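As drawn, the step is `CO[C@H:8]1[C:5](=O)[CH:1]=[C:7]1c1cccc(C#N)c1>>CO/[CH:8]=[C:7](/c1cccc(C#N)c1)[CH:1]=[C:5]=O`. The drawn reactant holds a four-membered ring. A methoxy group sits on C8, which is bonded to the carbonyl carbon C5, while C7 carries an aryl ring with a cyano group and C1 carries one hydrogen. The C5-C8 bond breaks, C7-C8 rises to a double bond, C1-C7 drops to a single bond and C5-C1 rises to a double bond. The step drawn here, read from left to right, is an electrocyclic ring opening of a cyclobutenone to a vinylketene.

The forecaster mistakenly reasoned that the methoxy group on C8 would turn outward during the opening, though the drawn product has it cis to C1, which means that it turns inward. In the supposed outward motion its lone pair should stabilize the transition state. The aryl ring on C7 should conjugate with the new system and stabilize the transition state and the product. The barrier should then lie below that of an unsubstituted ring. The forecaster argued that opening the ring would release energy, but that forming a ketene would largely cancel the gain. The step was expected to end mildly downhill with the added conjugation.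

For the numbers that follow, unless something else is named, an energy here is an electronic energy at ωB97M-V/def2-TZVP on geometries from B3LYP-D3(BJ)/def2-SVP in the gas phase, and a barrier is counted from the reactant at its lowest located minimum. The calculation finds a 37.0 kcal/mol barrier in electronic energy above the reactant at its lowest located minimum at ωB97M-V/def2-TZVP//B3LYP-D3(BJ)/def2-SVP in the gas phase. On the height of the saddle point, the blind forecast of 24.0 kcal/mol for the barrier in electronic energy above the reactant at its lowest located minimum at ωB97M-V/def2-TZVP//B3LYP-D3(BJ)/def2-SVP in the gas phase lies 13.0 kcal/mol under the calculated value.

The next kind of energy takes in the zero-point term, and the saddle point then shows a 35.1 kcal/mol barrier in electronic energy with zero-point energy above the reactant at its lowest located minimum at ωB97M-V/def2-TZVP//B3LYP-D3(BJ)/def2-SVP in the gas phase. The enthalpy comes next, with a 35.1 kcal/mol barrier in enthalpy above the reactant at its lowest located minimum at ωB97M-V/def2-TZVP//B3LYP-D3(BJ)/def2-SVP in the gas phase. The harmonic treatment of the free energy yields a 35.1 kcal/mol barrier in free energy (harmonic, 1 atm) above the reactant at its lowest located minimum at ωB97M-V/def2-TZVP//B3LYP-D3(BJ)/def2-SVP in the gas phase. Treating the low modes after Grimme yields a 35.1 kcal/mol barrier in free energy (low modes after Grimme, 1 atm) above the reactant at its lowest located minimum at ωB97M-V/def2-TZVP//B3LYP-D3(BJ)/def2-SVP in the gas phase. The standard state of a free energy for dissolved species is the reference concentration at which each species is counted, in place of a reference pressure of gas. On that reference, the harmonic treatment yields a 35.1 kcal/mol barrier in free energy (harmonic, 1 M) above the reactant at its lowest located minimum at ωB97M-V/def2-TZVP//B3LYP-D3(BJ)/def2-SVP in the gas phase. The Grimme treatment of the low modes, on the same reference, yields a 35.1 kcal/mol barrier in free energy (low modes after Grimme, 1 M) above the reactant at its lowest located minimum at ωB97M-V/def2-TZVP//B3LYP-D3(BJ)/def2-SVP in the gas phase.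

The count can also start from the path itself, and this start yields a 37.0 kcal/mol barrier in electronic energy above the minimum at the reactant end of the path at ωB97M-V/def2-TZVP//B3LYP-D3(BJ)/def2-SVP in the gas phase.

The step shows a reaction energy in electronic energy between the minima at the two ends of the path at ωB97M-V/def2-TZVP//B3LYP-D3(BJ)/def2-SVP in the gas phase that comes to 2.4 kcal/mol. The path also shows a reaction energy in electronic energy between the minima at the two ends of the path at B3LYP-D3(BJ)/def2-SVP in the gas phase that comes to 0.5 kcal/mol. The molecules show a reaction energy in electronic energy between the separate, relaxed molecules of the two sides at ωB97M-V/def2-TZVP//B3LYP-D3(BJ)/def2-SVP in the gas phase that comes to -2.7 kcal/mol. The blind forecast of -3.0 kcal/mol for the reaction energy in electronic energy between the separate, relaxed molecules of the two sides at ωB97M-V/def2-TZVP//B3LYP-D3(BJ)/def2-SVP in the gas phase lies 0.3 kcal/mol under the calculated value and counts as a hit.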